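`CC(O)(C[CH:8](C)O)[C:4](C)=[O:7]`

Which bonds among C8, C4, O7 and H8 have to be made and broken in `CC(O)(C[CH:8](C)O)[C:4](C)=[O:7]>>CC1(O)C[C:8](C)(O)[C:4]1(C)[OH:7]`? The steps classed with this one are steps that start from one molecule, taken from two public data sets and computed anew; they share one pattern of bonds with it: a carbon-carbon bond forms, a hydrogen-oxygen bond forms, a carbon-hydrogen bond breaks and a carbon-oxygen double bond becomes a single bond. Of a structure only the changing bonds, and which of them have an atom in common, decide on membership; 10 non-hydrogen atoms is the largest member's size.

What kind of molecule is the reactant? It is an open-chain hydroxy ketone. Its main chain has six carbons, and it carries one methyl branch, two hydroxyl groups and one carbonyl group.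

Where in that chain do the reacting atoms stand? C4 is the carbonyl carbon, double-bonded to O7 and bearing a methyl group. Its remaining neighbour is a carbon with a methyl group and a hydroxyl group, and that carbon is joined through a methylene group to C8. Two carbons therefore lie between C4 and C8 along the chain. C8 bears a methyl group, a hydroxyl group and H8. H8 is the hydrogen on C8 itself, and the hydrogens of the hydroxyl groups carry no label.

What changes at these atoms? C8-H8 breaks and O7-H8 forms. C8-C4 forms, and C4-O7 drops to a single bond. All four changes belong to the same step.

What do the reacting atoms form at the saddle point? C8, C4, O7 and H8 form a ring of four atoms there.

What is new in the product? The product is a cyclobutane with three methyl groups and three hydroxyl groups. C4 and C8 are now neighbours in that ring. C4 now bears the hydroxyl group made of O7 and the former H8, and C8 bears no hydrogen.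

Both barriers count from the minimum at the reactant end of the path, at B3LYP-D3(BJ)/def2-SVP, with geometries and harmonic frequencies of that level, as an ideal gas at 298.15 K and 1 atm; in this class one molecule passes through the saddle point. Zero-point energy, thermal enthalpy and entropy all change on the way up; the first two changes, and minus the temperature times the third, make the electronic barrier a free energy of activation. For this step the calculation gives 85.6 kcal/mol in electronic energy and 83.7 kcal/mol in free energy: its correction is -1.9 kcal/mol. In the 96 steps counted for this class the median correction is -2.3 kcal/mol, four in five from -3.3 kcal/mol to -1.1 kcal/mol; this step's correction lies inside that range. A margin of 1.2 kcal/mol around the electronic barrier less 2.3 kcal/mol took in at least four in five of these steps: keep it for a further step. What the median correction gives here, 83.3 kcal/mol, misses the computed 83.7 kcal/mol by 0.4 kcal/mol: inside the margin.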